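Bonds by label in `C=C/[CH:1]=[N+:3](/C)[O-:6].CCS(=O)(=O)[C:2]#[N:4]>>C=C[C@H:1]1[N:3](C)[O:6][C:2](S(=O)(=O)CC)=[N:4]1`: C1-N4 and O6-C2 to make, nothing to break outright. The step drawn here, read from left to right, is a 1,3-dipolar cycloaddition of a nitrone to a cyano group. On the left, `C=C/[CH:1]=[N+:3](/C)[O-:6]` is the nitrone: C1 is double-bonded to N3 and carries one hydrogen and a vinyl group, while N3 carries a methyl group and O6, with a formal plus charge on N3 and a formal minus charge on O6. Its partner `CCS(=O)(=O)[C:2]#[N:4]` is a sulfonyl cyanide: C2 is triple-bonded to N4 and singly bonded to the sulfur, which carries two oxo oxygens and an ethyl group. In the product `C=C[C@H:1]1[N:3](C)[O:6][C:2](S(=O)(=O)CC)=[N:4]1`, C1-N3 drops to a single bond and N4-C2 goes from triple to double. The new five-membered ring runs C1, N3, O6, C2, N4, and N3 and O6 are formally neutral. C1 becomes a stereocentre, drawn as one configuration, bearing hydrogen, the vinyl group, N3 and N4. The level is B3LYP-D3(BJ)/def2-SVP throughout, and the kind of energy is electronic; the zero of every barrier is the separated molecules; no structure was relaxed in a solvent model: each such model acts on the gas-phase geometries as they are. This step's barrier stands at 3.1 kcal/mol in the gas phase and at 4.7 kcal/mol in a conductor-like polarizable continuum model of acetonitrile, a shift of +1.6 kcal/mol with the change of medium. Taking the 56 counted steps of the class together, a median shift of +4.1 kcal/mol is found, and a span of +1.6 kcal/mol to +6.2 kcal/mol for eight of ten; this step belongs to those counted and lies at the lower edge of that span. For a further step that belongs to this class, the estimate of the barrier in the conductor-like model of acetonitrile is the value in the gas phase plus 4.1 kcal/mol, the margin being 2.5 kcal/mol, the farthest that the span runs from its median; no error of a continuum model is in that margin, only the spread of the shift; at 2.5 kcal/mol the margin is over half of the median's 4.1 kcal/mol: the rule says which way the barrier shifts rather than how far. For the step at hand, 3.1 kcal/mol plus 4.1 kcal/mol gives 7.2 kcal/mol; computed in the conductor-like model of acetonitrile, the barrier is 4.7 kcal/mol, so that 2.5 kcal/mol lies between the two, inside the margin; with nothing added the gap would be 1.6 kcal/mol: on this step the rule does worse than leaving the barrier as it is.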